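`C[C:7](C)=[S+:3][O-:2].C[C:1]#[C:8]C(F)(F)F`

Two methyl groups sit on C7 of one reactant, and its sulfur S3, formally positive, carries the formally negative oxygen O2; the other reactant bears a methyl group on C1 and a trifluoromethyl group on C8: `C[C:7](C)=[S+:3][O-:2].C[C:1]#[C:8]C(F)(F)F>>C[C:7]1(C)[S:3][O:2][C:1](C)=[C:8]1C(F)(F)F`. As drawn, from left to right, this step is a 1,3-dipolar cycloaddition of a sulfine (a thiocarbonyl oxide) to an alkyne. The left side holds two separate molecules: the sulfine, with a C7-S3 double bond, and the alkyne, with a triple bond between C1 and C8. The right side holds one neutral molecule, a five-membered ring built from C7, S3, O2, C1 and C8. Two bonds are new on this side. C7-C8 forms between the sulfine carbon and the alkyne carbon with the trifluoromethyl group, and O2-C1 forms between the sulfine oxygen and the alkyne carbon with the methyl group. No connection between two atoms is gone from the drawing. C7-S3 drops to a single bond, and C8-C1 drops to a double bond. The formal charges on S3 and O2 are absent from the product. C7 carries four single bonds on the product side, and O2 carries two.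

All energies are electronic energies in the gas phase; the geometries come from B3LYP-D3(BJ)/def2-SVP and stay the same at both levels; a reaction energy is the difference between the separate, relaxed molecules of the two sides. This step's reaction energy reads -63.8 kcal/mol at B3LYP-D3(BJ)/def2-SVP and -52.6 kcal/mol at ωB97M-V/def2-TZVP; that is a shift of +11.2 kcal/mol. In this class, with 679 steps counted, the median shift is +11.6 kcal/mol and eight of ten fall between +9.0 kcal/mol and +13.7 kcal/mol; this step is among those counted and lies inside that span. With a further step of this class in hand, the reaction energy at ωB97M-V/def2-TZVP is estimated as the one at B3LYP-D3(BJ)/def2-SVP plus 11.6 kcal/mol, give or take 2.6 kcal/mol, that span's farthest reach from its median; such a margin covers the move from one level to the other and says nothing of the error left at the second. For this step the rule yields -63.8 kcal/mol plus 11.6 kcal/mol, that is -52.2 kcal/mol; at ωB97M-V/def2-TZVP the calculation gives -52.6 kcal/mol, a gap of 0.4 kcal/mol, inside the margin.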